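`Br[CH2:2][C:7]([CH:1]=[N+:6]=[N-:8])=[O:5]>>[N:8]#[N:6].Br[CH2:2][CH:1]=[C:7]=[O:5]`

`O=[C:7]([CH:1]=[N+:6]=[N-:8])[CH2:2]C1OCCO1>>[N:8]#[N:6].O=[C:7]=[CH:1][CH2:2]C1OCCO1`

Read from left to right, both reactions drawn here are of one class: each is a Wolff rearrangement.

Both reactions share one reacting core: a ketone carbon C7, double-bonded to O5, stands between a diazo carbon C1 and a methylene carbon C2. Each starting molecule is a diazo ketone, with N6 bonded to C1 and N8 at the end of the diazo unit. Three bonds form or break as drawn in each reaction. C1-N6 breaks. C2-C7 breaks and C2-C1 forms, so C2 ends up bonded to C1 in place of C7. C7-C1 rises to a double bond, and N6-N8 rises to a triple bond. The one group that differs stands on C2. The bromo member carries a bromine atom there. The 1,3-dioxolan-2-yl member carries a five-membered ring of three carbons and two oxygens, attached through the carbon between the two oxygens. C2 gains one bond and loses another, so the changed group sits directly on an atom of the reacting core, and its own bond to C2 stays intact. The products of each reaction are dinitrogen, made up of N6 and N8, and a ketene in which C7 is double-bonded to both O5 and C1. C1 of that ketene carries a hydrogen and C2, with the bromine atom in the bromo member and the ring in the 1,3-dioxolan-2-yl member.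

The numbers compared are electronic energies in the gas phase; the two barriers have the same kind of zero: the reactant at its lowest located minimum; which barrier is the lower is said only for gaps over 1.0 kcal/mol; the energies at both levels rest on the geometries optimised at B3LYP-D3(BJ)/def2-SVP.

For the bromo member the barrier at B3LYP-D3(BJ)/def2-SVP is 46.7 kcal/mol, for the 1,3-dioxolan-2-yl member it is 44.4 kcal/mol; the 1,3-dioxolan-2-yl member's is the lower by 2.3 kcal/mol.

At ωB97M-V/def2-TZVP the barrier is 36.3 kcal/mol for the bromo member and 32.4 kcal/mol for the 1,3-dioxolan-2-yl member; the 1,3-dioxolan-2-yl member's is the lower by 3.9 kcal/mol.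

Going from B3LYP-D3(BJ)/def2-SVP to ωB97M-V/def2-TZVP, the barrier of the bromo member moves by -10.4 kcal/mol, that of the 1,3-dioxolan-2-yl member by -12.0 kcal/mol: the gap (the 1,3-dioxolan-2-yl member's barrier less the bromo member's) goes from -2.3 kcal/mol to -3.9 kcal/mol and so moves by 1.6 kcal/mol.

Across 65 counted pairs of 69 reactions in this class, a barrier's move has a median size of 10.3 kcal/mol, a gap's move one of 1.4 kcal/mol, and eight of ten gaps move by no more than 2.6 kcal/mol; where the gap is called at B3LYP-D3(BJ)/def2-SVP, in 24 pairs, the order holds at ωB97M-V/def2-TZVP in 18, turns in 1 and is too close to call in 5; the class's count takes in this pair too.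

Where a further pair of the class comes in, the gap at B3LYP-D3(BJ)/def2-SVP carries over to ωB97M-V/def2-TZVP as it is, within 2.6 kcal/mol in eight cases of ten; against a gap's 1.4 kcal/mol, a barrier's own median move is 10.3 kcal/mol: twice as much or more; what is counted is what the change of level does to a pair's gap, not the error of either level.

For this pair the gap's move is 1.6 kcal/mol: within the 2.6 kcal/mol that covers eight cases of ten; and the order stands: the lower barrier is the 1,3-dioxolan-2-yl member's at B3LYP-D3(BJ)/def2-SVP and at ωB97M-V/def2-TZVP.

How often such an estimate holds was counted on some computed cases of the class; for further cases it may hold less often.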